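The bonds to make in `CC(C)(C)[N+:3](=[CH2:9])[O-:7].COC(=O)[CH:5]=[CH2:6]>>COC(=O)[C@@H:5]1[O:7][N:3](C(C)(C)C)[CH2:9][CH2:6]1` are C9-C6 and O7-C5. Nothing has to break outright: C9-N3 drops to a single bond and C6-C5 drops to a single bond, and each of those atom pairs stays joined. On the left, C9 is the methylene end of the nitrone, N3 carries the tert-butyl group and a formal positive charge, and O7 sits on N3 with a formal negative charge. In the other molecule, C6 is the bare methylene end of the alkene and C5 carries the methoxycarbonyl group. On the right, O7, N3, C9, C6 and C5 make up a five-membered ring.

The step drawn here, read from left to right, is a 1,3-dipolar cycloaddition of a nitrone to an alkene.

Anyone planning this step wants one number from a computational paper: how high is the barrier? And how far does that number differ from one level to another? The saddle point and the minima on both sides were optimised at B3LYP-D3(BJ)/def2-SVP. At that saddle point the reacting atoms form a ring of five atoms, in the endo arrangement, with the carbonyl group on C5 s-cis. Every other level here is a single point on those same structures. Unless something else is named, an energy here is an electronic energy at B3LYP-D3(BJ)/def2-SVP in the gas phase and a barrier is counted from the separated molecules.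

Now keep the atoms where they stand and change the level alone. With B3LYP-D3(BJ)/def2-SVP as the reference, B3LYP/6-31G(d)//B3LYP-D3(BJ)/def2-SVP gives a barrier, counted from the separated molecules, that is 8.4 kcal/mol higher, in electronic energy in the gas phase. Turning to the second single point, with B3LYP-D3(BJ)/def2-SVP as the reference, M06-2X/6-311+G(d,p)//B3LYP-D3(BJ)/def2-SVP gives a barrier, counted from the separated molecules, that is 6.8 kcal/mol higher, in electronic energy in the gas phase.

What does each level give as the barrier itself? One set of structures, the saddle point and the minima on both sides as optimised at B3LYP-D3(BJ)/def2-SVP, gives a barrier in electronic energy above the separated molecules in the gas phase of 0.3 kcal/mol at B3LYP-D3(BJ)/def2-SVP, 8.7 kcal/mol at B3LYP/6-31G(d) and 7.1 kcal/mol at M06-2X/6-311+G(d,p).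

Now the other end of the step: how much energy separates the relaxed product from the two starting molecules? In the same sequence of levels, the calculation arrives at a reaction energy that comes to -27.9 kcal/mol between the separate, relaxed molecules of the two sides, in electronic energy at B3LYP-D3(BJ)/def2-SVP in the gas phase. Next stands a reaction energy that comes to -22.7 kcal/mol between the separate, relaxed molecules of the two sides, in electronic energy at B3LYP/6-31G(d)//B3LYP-D3(BJ)/def2-SVP in the gas phase. The second single point gives a reaction energy that comes to -32.0 kcal/mol between the separate, relaxed molecules of the two sides, in electronic energy at M06-2X/6-311+G(d,p)//B3LYP-D3(BJ)/def2-SVP in the gas phase.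

One more question matters to anyone reading a barrier from a paper, and that is where the count starts. The two partners also form a complex on the way in. How high is the saddle point when counted from there? That complex faces a barrier of 9.3 kcal/mol above the complex of the two partners, in electronic energy at B3LYP-D3(BJ)/def2-SVP in the gas phase. Counted from the complex of the two partners the barrier in electronic energy at B3LYP-D3(BJ)/def2-SVP in the gas phase is 9.0 kcal/mol higher than counted from the separated molecules. One caution: in a basis of this size each partner borrows the other's basis functions once the two are close, which lowers the complex and the transition state by a few kcal/mol against the separated molecules (basis-set superposition).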